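`Fc1cc(F)cc([C@H:2]([CH2:8][CH:7]=[CH2:9])[CH:5]=[CH2:3])c1>>Fc1cc(F)cc(/[CH:2]=[CH:5]/[CH2:3][CH2:9][CH:7]=[CH2:8])c1`

`c1ccc(O[C@H:2]([CH2:8][CH:7]=[CH2:9])[CH:5]=[CH2:3])cc1>>c1ccc(O/[CH:2]=[CH:5]/[CH2:3][CH2:9][CH:7]=[CH2:8])cc1`

Read from left to right, both reactions drawn here are of one class: each is a Cope rearrangement.

One group is all that separates these two starting materials: C2 carries a 3,5-difluorophenyl ring in the 3,5-difluorophenyl member and a phenoxy group in the phenoxy member. The 3,5-difluorophenyl member joins its ring to C2 directly through a ring carbon, with a fluorine on each of two other ring carbons. The phenoxy member joins a plain phenyl ring to C2 through an oxygen atom. Everything else is drawn alike. In each molecule C2 is a branch point with one hydrogen, a vinyl arm made of C5 and C3, and an allyl arm made of C8, C7 and C9. That gives a six-carbon stretch, C3, C5, C2, C8, C7, C9, with a double bond at each end. In both reactions C9-C3 forms between the two ends of that stretch, and C8-C2 breaks in the same step. C7-C8 rises to a double bond, and so does C2-C5, while C9-C7 and C5-C3 each drop to a single bond. The changed group sits directly on C2, an atom of the bond that breaks. Each product is an unbranched chain: the group on C2 at one end, a trans double bond between C2 and C5, methylene carbons C3 and C9, and a terminal double bond between C7 and C8.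

Two barriers that lie 1.0 kcal/mol or less apart count as too close to call; all barriers here are electronic energies in the gas phase; both levels use one set of geometries, optimised at B3LYP-D3(BJ)/def2-SVP; either member's barrier starts from the reactant at its lowest located minimum.

The barriers at B3LYP-D3(BJ)/def2-SVP are 27.9 kcal/mol for the 3,5-difluorophenyl member and 31.8 kcal/mol for the phenoxy member: the two lie 3.9 kcal/mol apart, and the 3,5-difluorophenyl member has the lower barrier.

For the 3,5-difluorophenyl member the barrier at ωB97M-V/def2-TZVP is 35.4 kcal/mol, for the phenoxy member it is 39.0 kcal/mol; the gap is 3.6 kcal/mol, and the lower barrier is the 3,5-difluorophenyl member's.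

The change from B3LYP-D3(BJ)/def2-SVP to ωB97M-V/def2-TZVP moves the 3,5-difluorophenyl member's barrier by +7.5 kcal/mol and the phenoxy member's by +7.2 kcal/mol; taken as the phenoxy member's barrier less the 3,5-difluorophenyl member's, the gap is +3.9 kcal/mol at B3LYP-D3(BJ)/def2-SVP and +3.6 kcal/mol at ωB97M-V/def2-TZVP, a move of 0.3 kcal/mol.

For the 249 pairs counted in this class, which 192 reactions make up, a gap moves by 0.7 kcal/mol in the median where a barrier moves by 7.7 kcal/mol (sizes alone), and by 1.4 kcal/mol or less in eight pairs of ten; of the 150 pairs whose gap is called at B3LYP-D3(BJ)/def2-SVP, the order at ωB97M-V/def2-TZVP is the same in 126, the reverse in none and too close to call in 24; this pair is one of those counted.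

Turning to a further pair of the class, the gap at ωB97M-V/def2-TZVP is estimated as the gap at B3LYP-D3(BJ)/def2-SVP, plus or minus 1.4 kcal/mol in eight cases of ten; a barrier by itself moves by 7.7 kcal/mol in the median, at least twice as far as a gap (0.7 kcal/mol); what is counted is what the change of level does to a pair's gap, not the error of either level.

For this pair the gap's move is 0.3 kcal/mol: within the 1.4 kcal/mol that covers eight cases of ten; the 3,5-difluorophenyl member has the lower barrier at B3LYP-D3(BJ)/def2-SVP and at ωB97M-V/def2-TZVP alike: the order holds.

How often such an estimate holds was counted on some computed cases of the class; for further cases it may hold less often.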